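The isopropyl member: `CC(C)[C:7]([O:5][CH2:4][CH:3]=[CH2:9])=[S:2]>>CC(C)[C:7](=[O:5])[S:2][CH2:9][CH:3]=[CH2:4]`. The cyano member: `N#C[C:7]([O:5][CH2:4][CH:3]=[CH2:9])=[S:2]>>N#C[C:7](=[O:5])[S:2][CH2:9][CH:3]=[CH2:4]`. Read from left to right, both reactions drawn here are of one class: each is a [3,3] rearrangement of an O-allylic thiono compound to the S-allylic thiolo compound, drawn as one step.

Both reactions share one skeleton. C7 carries a double bond to S2 and a single bond to O5, and O5 carries an allyl chain running from C4 through C3 to C9, with its double bond between C3 and C9. In both reactions S2-C9 forms and O5-C4 breaks. In the same step, C7-O5 rises to a double bond, S2-C7 drops to a single bond, C4-C3 rises to a double bond and C3-C9 drops to a single bond. The reacting atoms S2, C7, O5, C4, C3 and C9 form a ring of six. The one group that is changed sits on C7: isopropyl in the isopropyl member, cyano in the cyano member. C7 keeps its three neighbours and stands next to S2 and O5, the atoms at which a bond forms and a bond breaks. In each product C7 is a carbonyl carbon bonded to S2, and S2 carries the allyl chain through C9, with C4 as its terminal methylene.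

The kind of energy and the level stay the same throughout: electronic energy, at B3LYP-D3(BJ)/def2-SVP; both members' barriers are counted from the reactant at its lowest located minimum; the geometries come from the gas phase for both media; two barriers that lie 1.0 kcal/mol or less apart count as too close to call. The members are compared by their chair transition states, and the boat ones are left out. In the gas phase the calculation gives 30.1 kcal/mol for the isopropyl member and 25.9 kcal/mol for the cyano member: the cyano member has the lower one, by 4.2 kcal/mol. For the isopropyl member the barrier in a conductor-like polarizable continuum model of acetonitrile is 28.0 kcal/mol, for the cyano member it is 22.3 kcal/mol; the cyano member's is the lower by 5.7 kcal/mol. Going from the gas phase to the conductor-like model of acetonitrile, the barrier of the isopropyl member moves by -2.1 kcal/mol, that of the cyano member by -3.6 kcal/mol: the gap (the cyano member's barrier less the isopropyl member's) goes from -4.2 kcal/mol to -5.7 kcal/mol and so moves by 1.5 kcal/mol. Among 143 counted pairs that 121 reactions of the class form, the same change of medium moves a barrier by 1.6 kcal/mol in the median and a pair's gap by 0.5 kcal/mol, sizes without sign; eight of ten gaps move by 1.3 kcal/mol or less; the order that is called in the gas phase, in 79 pairs, stands in the conductor-like model of acetonitrile in 53, is turned round in none and is too close to call in 26; this pair is among those counted. Turning to a further pair of the class, the gap in the gas phase stands for the gap in the conductor-like model of acetonitrile, give or take 1.3 kcal/mol in eight cases of ten; the barriers themselves move at least twice as far: 1.6 kcal/mol in the median against 0.5 kcal/mol; what is counted is how the change of medium carries through a pair, not the error of the continuum model. Here the gap moves by 1.5 kcal/mol and so lies beyond the 1.3 kcal/mol that eight of ten keep; the cyano member has the lower barrier in the gas phase and in the conductor-like model of acetonitrile alike: the order holds.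

How often such an estimate holds was counted on some computed cases of the class; for further cases it may hold less often.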